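In `CC(C)(C)[C@H:1]([O:8][CH:4]=[CH2:7])[CH:9]=[CH2:2]`, a tert-butyl group and one hydrogen sit on C1, a stereogenic carbon and one of the reacting atoms. The two remaining bonds of C1 go to O8 and to C9. C9 carries one hydrogen and is doubly bonded to the terminal methylene carbon C2, so a vinyl group stands on C1. On its other side, O8 is bonded to C4, which carries one hydrogen and is doubly bonded to the terminal methylene carbon C7, so a second vinyl group stands on the oxygen. The reacting atoms thus make up an open chain of six, running C2, C9, C1, O8, C4, C7, with a double bond at each end. The tert-butyl group is the one substituent on this chain, and its three methyl groups hang on the quaternary carbon attached to C1. In the reaction, the two methylene ends join as C7-C2 forms, while O8-C1 breaks. C4-O8 rises to a double bond and C7-C4 drops to a single bond. C1-C9 rises to a double bond and C9-C2 drops to a single bond. At the saddle point, the six reacting atoms form a ring with a boat shape. The product, `CC(C)(C)/[CH:1]=[CH:9]\[CH2:2][CH2:7][CH:4]=[O:8]`, is an open-chain aldehyde. C4 and O8 make up the aldehyde group at one end of the chain, and the two methylene groups C7 and C2 link it to the alkene carbon C9. The tert-butyl group stays on C1, which now carries three groups and is no longer stereogenic. The new alkene is drawn in the Z form, with the tert-butyl group and C2 on the same side of the double bond. 41 reactions that we have computed ourselves make up a card of this reaction's class: each, as drawn, a Claisen-type [3,3]-sigmatropic rearrangement of an allyl vinyl or allyl aryl ether, sulfide or amine, each with a path that joins its two ends; all of them are computed here along the path that passes through a boat-shaped saddle point and forms the new stereogenic double bond in the (Z) form, and start from a 4-substituted allyl vinyl ether. At ωB97M-V/def2-TZVP//B3LYP-D3(BJ)/def2-SVP in the gas phase, all energies are electronic; a barrier counts from the minimum at the reactant end of the path. The card's barriers have a median of 32.3 kcal/mol; eight of ten lie between 31.5 kcal/mol and 34.2 kcal/mol. How far such an estimate carries, the members show: left out in turn and given the median of the others, they are missed by 1.2 kcal/mol on the mean; for 90% of them the estimate lies within two kcal/mol. Made without this reaction, the estimate is 32.2 kcal/mol. Its calculated barrier is 40.6 kcal/mol. That lies over the upper end of the span of the card's middle eight tenths. The estimate missed by 8.4 kcal/mol, too low; that is larger than the card's mean error of 1.2 kcal/mol. At the saddle point, for C7-C2 the card's middle eight tenths run from 2.44 Å to 2.56 Å, the card's estimate is 2.50 Å, the calculated length 2.44 Å; for O8-C1 the card's middle eight tenths run from 1.98 Å to 2.06 Å, the card's estimate is 2.01 Å, the calculated length 2.03 Å. As judged by how far its bonds have changed, the saddle point is central.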